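The forecaster's first thought was of the ester bridge: `CO[C:3]1=[CH:7][C@@H:2]2[CH:5]=[C:8](c3ccccc3)[C@H:10]1[C:4](=O)[O:6]2>>O=[C:4]=[O:6].CO[c:3]1[cH:10][c:8](-c2ccccc2)[cH:5][cH:2][cH:7]1`. The forecaster reasoned that this bridge should leave as carbon dioxide while the six-membered carbocycle should turn into an arene.

As drawn, from left to right, this step is a retro-Diels-Alder loss of carbon dioxide from the bicyclic adduct of a 2-pyrone and an alkyne.

What do the structures themselves show? The carbocycle runs through C10, C3, C7, C2, C5 and C8, and C3-C7 and C8-C5 are drawn double. The methoxy group stands on C3 and the phenyl group on C8. The bridge links C10 to C2: C4 carries the carbonyl oxygen and is bonded to C10, and O6 joins C4 to C2. Two bonds break, C10-C4 and C2-O6.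

What should the transition state look like? The forecaster reasoned that the gain of an arene and the release of so stable a small molecule should make the step strongly exothermic. With such a driving force, the transition state should come early. Both breaking bonds should be stretched there and still short of separation.

Which bond should stretch further? The forecaster thought that C10-C4 should be the weaker of the two, with no lone pair to assist it. Oxygen should hold its bond to C2 tightly, so C2-O6 should stretch less.

What of the barrier? The forecaster judged it from the type of extrusion and expected the methoxy and phenyl groups to bring it down slightly.

How long is C10-C4 at the saddle point? The calculation has C10-C4 measuring 1.55 Å at the reactant end of the path, and then C10-C4 measuring 1.68 Å at the transition state. The forecast of 2.20 Å for C10-C4 came out 0.52 Å too long.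

And C2-O6? The optimised structures show C2-O6 measuring 1.48 Å at the reactant end of the path and C2-O6 measuring 1.95 Å at the transition state. The forecast of 2.00 Å for C2-O6 came out 0.05 Å too long, which counts as a hit. But the guess that C2-O6 would stretch less than C10-C4 does not hold: C2-O6 has stretched further.

What do the bond orders say about the saddle point? The bond orders are of Wiberg's kind, in the IAO basis and the charges are IAO charges, at B3LYP-D3(BJ)/def2-SVP. The two breaking bonds appear as C10-C4 with a bond order of 0.72 at the transition state and C2-O6 with a bond order of 0.44. Around the carbocycle, the computed structure has C10-C8 with a bond order of 1.04, C10-C3 with a bond order of 1.05 and C5-C2 with a bond order of 1.16. Beside these stands C2-C7 with a bond order of 1.20. The two ring bonds drawn double in the reactant come as C8-C5 with a bond order of 1.66 and C3-C7 with a bond order of 1.56. Inside the departing bridge there is O6-C4 with a bond order of 1.38.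

What happens to the charge on the bridge oxygen? The calculation assigns O6 with a charge of -0.34 e at the reactant end of the path, and then O6 with a charge of -0.42 e at the transition state.

How many stages does the path have? The path runs in one stage.

How far have the breaking bonds come at the saddle point? C10-C4 has covered 20% of the way to its product bond order at the transition state, and C2-O6 has covered 50% of the way to its product bond order. The two breaking bonds have made 35% of their change in bond order on average. The blind forecast that the transition state would be early holds: the saddle point is early.

Now the energies. The level is B3LYP-D3(BJ)/def2-TZVP//B3LYP-D3(BJ)/def2-SVP in the gas phase and the energies are given in electronic energy, unless something else is named; a barrier is counted from the minimum at the reactant end of the path. For the whole step there is a reaction energy in electronic energy between the minima at the two ends of the path at B3LYP-D3(BJ)/def2-TZVP//B3LYP-D3(BJ)/def2-SVP in the gas phase that comes to -53.3 kcal/mol.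

Does a surrounding medium move the climb? Going from the gas phase to a conductor-like polarizable continuum model of acetonitrile at B3LYP-D3(BJ)/def2-SVP, in electronic energy, lowers the barrier, counted from the reactant at its lowest located minimum, by 2.1 kcal/mol. Going from the gas phase to a conductor-like polarizable continuum model of toluene at B3LYP-D3(BJ)/def2-SVP, in electronic energy, lowers the barrier, counted from the reactant at its lowest located minimum, by 1.1 kcal/mol.

How high is the climb on the gas-phase path? Keeping the structures of the saddle point and of the minima on both sides as B3LYP-D3(BJ)/def2-SVP gave them, the barrier in electronic energy above the minimum at the reactant end of the path in the gas phase is 11.5 kcal/mol at B3LYP-D3(BJ)/def2-SVP, 10.6 kcal/mol at B3LYP-D3(BJ)/6-31G(d), 16.7 kcal/mol at M06-2X/6-311+G(d,p), 15.1 kcal/mol at PBE0-D3(BJ)/def2-SVP and 9.8 kcal/mol at B3LYP-D3(BJ)/def2-TZVP. The blind forecast of 26.0 kcal/mol for the barrier in electronic energy above the minimum at the reactant end of the path at B3LYP-D3(BJ)/def2-TZVP//B3LYP-D3(BJ)/def2-SVP in the gas phase came out 16.2 kcal/mol too high. On the same geometries the more reliable ωB97M-V/def2-TZVP gives this step a barrier of 16.2 kcal/mol and a reaction energy of -44.8 kcal/mol.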